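`CO[C:5]1=[N:8][C@H:7](c2cccc([N+](=O)[O-])c2)[CH2:9]1`

The bonds to account for are C9-C7, C9-C5, N8-C7 and C5-N8, all four of them in the reaction `CO[C:5]1=[N:8][C@H:7](c2cccc([N+](=O)[O-])c2)[CH2:9]1>>CO[C:5](/[N:8]=[CH:7]/c1cccc([N+](=O)[O-])c1)=[CH2:9]`. As drawn, from left to right, this step is a four-electron ring opening of a 1-azetine.

The reactant is a four-membered ring made up of C5, N8, C7 and C9, and the one double bond of that ring is C5-N8. C5 bears a methoxy group outside the ring and has no hydrogen. N8 has its two ring bonds and carries no substituent. C7 is a stereocentre as drawn; it bears one hydrogen and a phenyl ring with a nitro group in the meta position. C9 is a methylene carbon, bonded to C5 on one side and to C7 on the other. The methoxy group and the nitro-bearing phenyl ring stay as drawn on both sides of the reaction, and none of their own bonds is among those that change.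

One ring bond is lost outright: C9-C7 breaks, and the ring opens between the methylene carbon and the carbon that bears the aryl group. The other three changes are changes of order. C9-C5 rises to a double bond, N8-C7 rises to a double bond, and C5-N8 drops to a single bond. The product `[CH2:9]=[C:5](/[N:8]=[CH:7]/c1cccc([N+](=O)[O-])c1)OC` is an open chain in which C9 is the methylene end of a new double bond to the methoxy-bearing C5. C7 has become a trigonal carbon, and the stereocentre of the reactant is gone. As drawn, C5 and the aryl ring stand on opposite sides of the new N8-C7 double bond.

Both barriers are electronic energies in the gas phase, counted from the reactant at its lowest located minimum, on geometries from B3LYP-D3(BJ)/def2-SVP. This step's barrier reads 29.5 kcal/mol at B3LYP-D3(BJ)/def2-SVP and 34.8 kcal/mol at ωB97M-V/def2-TZVP, a move by +5.3 kcal/mol. Of its class 328 steps are computed alike: for them that move has a median of +3.7 kcal/mol, and eight of ten lie between +2.7 kcal/mol and +5.3 kcal/mol: this step lies at the upper edge of that span. What to allow for on a next step of this class computed alike: 1.6 kcal/mol around the barrier at B3LYP-D3(BJ)/def2-SVP with the class's median added, as in eight of ten or more of these steps. For this step too the sum came within the allowance: 33.2 kcal/mol, 1.6 kcal/mol from its barrier at ωB97M-V/def2-TZVP.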